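`CC[C:1]#[N+:7][CH-:5][C:3]1=[C:9]([CH3:4])CCC1>>CC/[CH:1]=[N:7]/[CH:5]=[C:3]1/CCC[C:9]1=[CH2:4]`

`CCC[C:1]#[N+:7][CH-:5][C:3]1=[C:9]([CH3:4])CCC1>>CCC/[CH:1]=[N:7]/[CH:5]=[C:3]1/CCC[C:9]1=[CH2:4]`

The pair shown is made of two reactions of a single class: each time, from left to right as drawn, a [1,6] shift of hydrogen from a methyl group, cis to the dipole on the far carbon of the vinyl group, to the nitrile carbon of a C-vinyl nitrile ylide, giving a 2-azatriene.

The ethyl member and the propyl member share one reacting frame: the named atoms C1, N7, C5, C3, C9 and C4 are joined in that order, with C3 and C9 both in a five-membered ring. On the left-hand side of each stands a nitrile ylide. C1 is triple-bonded to N7, which bears the plus charge, and C5 carries one hydrogen and the minus charge. C5 is joined to ring atom C3, C3 is double-bonded to ring atom C9, and C9 bears a methyl group made of C4 and three hydrogens, H4 among them. On the right-hand side of each stands a neutral molecule with no formal charges. The new bond is H4-C1, and H4-C4 is lost, which leaves C4 as a methylene end. C4-C9 rises to a double bond, C3-C5 rises to a double bond, and C9-C3 drops to a single bond. The link from the nitrile carbon to nitrogen, triple on the left-hand side, is drawn double on the right-hand side. The one changed group sits on C1, an atom whose bonds change, on both sides: an ethyl group in the ethyl member, a propyl group in the propyl member.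

What is compared throughout is the electronic reaction energy in the gas phase; which member has the lower, that is the more negative, reaction energy is said only for differences above 1.0 kcal/mol; the structures of reactants and products were optimised once, at B3LYP-D3(BJ)/def2-SVP, and both levels use them; both reaction energies are defined alike: the difference between the reactant and the product, each at its lowest located minimum, with the left-hand side subtracted.

The ethyl member's reaction energy at B3LYP-D3(BJ)/def2-SVP amounts to -21.1 kcal/mol, the propyl member's to -20.0 kcal/mol; the ethyl member's reaction energy is the lower of the two, by 1.1 kcal/mol.

Taken at ωB97M-V/def2-TZVP, the reaction energy is -24.9 kcal/mol in the ethyl member's case and -23.8 kcal/mol in the propyl member's; the ethyl member's reaction energy is the lower of the two, by 1.1 kcal/mol.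

Subtracting the ethyl member's reaction energy from the propyl member's gives the energy of a formal exchange: the propyl member's reaction forwards, the ethyl member's backwards.

The step from B3LYP-D3(BJ)/def2-SVP to ωB97M-V/def2-TZVP changes the reaction energy of the ethyl member by -3.8 kcal/mol and that of the propyl member by -3.8 kcal/mol: the difference stays at +1.1 kcal/mol, the same to the tenth.

The count for this class covers 123 pairs built from 113 reactions: a pair's difference changes by a median of 0.7 kcal/mol, against 3.7 kcal/mol for a reaction energy alone, both as sizes; in eight pairs out of ten the change is 1.2 kcal/mol or less; of 88 pairs with a lower member at B3LYP-D3(BJ)/def2-SVP, that member is still the lower at ωB97M-V/def2-TZVP in 69, the other one in none, and the call is too close in 19; the pairs counted for the class include this pair.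

Given a further pair from this class, no correction is applied: the difference at B3LYP-D3(BJ)/def2-SVP is taken over at ωB97M-V/def2-TZVP, and eight times out of ten that misses by 1.2 kcal/mol or less; the ranking is kept in 69 of 88 ranked pairs; single reaction energies are shifted at least twice as much, 3.7 kcal/mol against 0.7 kcal/mol in the median; what is measured is the change of level, not the error of either level.

The rule holds exactly here: the difference is the same to the tenth at both settings; the ranking is the same both times: the ethyl member lies lower at B3LYP-D3(BJ)/def2-SVP and at ωB97M-V/def2-TZVP.

How often such an estimate holds was counted on some computed cases of the class; for further cases it may hold less often.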